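In `COC(=O)[C:3]1=[CH:6][C@H:5]2[C@H](F)C[C@@H:4]1[O:8][C:2]2=O>>COC(=O)[C:3]1=[CH:4]C[C@@H](F)[CH:5]=[CH:6]1.O=[C:2]=[O:8]`, the ester group sits on C3, an alkene carbon bonded to the bridgehead C4, a methylene group lies next to C4, and the fluorine sits on the ring carbon next to the other bridgehead, C5. As drawn, from left to right, this step is a retro-Diels-Alder loss of carbon dioxide from the bicyclic adduct of a 2-pyrone and an alkene. The reactant is a bicyclic lactone with three bridges between C4 and C5: the alkene carbons C3 and C6, the two-carbon chain of the methylene group and the fluorine-bearing carbon, and the lactone unit of O8 and C2. C4 bears O8 and one hydrogen, C5 bears the carbonyl carbon C2 and one hydrogen, and C2 also carries the carbonyl oxygen. Two bonds break, C5-C2 and C4-O8, and these release the lactone unit as carbon dioxide, in which O8-C2 rises to a double bond. In the carbocycle, C5-C6 and C3-C4 each rise to a double bond and C6-C3 drops to a single bond. The new ring is a cyclohexadiene whose C3 carries the ester group and whose C4, C5 and C6 each bear one hydrogen. The two barriers told here count from the reactant at its lowest located minimum; in this class one molecule passes through the saddle point; all at B3LYP-D3(BJ)/def2-SVP in the gas phase, the geometries and harmonic frequencies too. Zero-point energy is what a molecule's vibrations keep at absolute zero; a barrier takes in its change from starting point to saddle point. On this step a correction of -2.7 kcal/mol links the electronic barrier, 31.4 kcal/mol, to the barrier with zero-point energy, 28.7 kcal/mol. The corrections of 413 counted steps of the class have a median of -2.6 kcal/mol; four fifths lie from -2.7 kcal/mol to -2.4 kcal/mol; the step told here lies at the lower end of that range. On a further step of the class take 2.6 kcal/mol off the electronic barrier and keep a margin of 0.2 kcal/mol: that held in at least four of five counted steps. The rule's answer for this step is 28.8 kcal/mol, the calculated barrier 28.7 kcal/mol; they part by 0.1 kcal/mol: inside the margin.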